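The 4-bromophenyl member is drawn as `CS(=O)(=O)[N:8]=[N+:4]=[N-:6].Brc1ccc([C:5]#[CH:2])cc1>>CS(=O)(=O)[n:8]1[n:4][n:6][cH:2][c:5]1-c1ccc(Br)cc1`, and the 4-pyridyl member as `CS(=O)(=O)[N:8]=[N+:4]=[N-:6].c1cc([C:5]#[CH:2])ccn1>>CS(=O)(=O)[n:8]1[n:4][n:6][cH:2][c:5]1-c1ccncc1`. Each of the two reactions drawn here, read from left to right, is a 1,3-dipolar cycloaddition of an azide to an alkyne.

The single change between the two structures is the aryl group on C5: a 4-bromophenyl group in the 4-bromophenyl member, a 4-pyridyl group in the 4-pyridyl member. The azide is methanesulfonyl azide in both, a chain of three nitrogen atoms, N8, N4 and N6, with the sulfonyl group on N8; N4 carries the formal positive charge and N6 the formal negative charge. The alkyne is terminal in both: C2 bears a hydrogen atom and C5 bears the aryl ring. In the 4-bromophenyl member the alkyne is an ethynylbenzene with a bromine atom on the ring carbon opposite the alkyne unit; in the 4-pyridyl member it is an ethynylpyridine with the ring nitrogen at that opposite position. Two bonds form in each reaction, N8-C5 and N6-C2. They join the two ends of the azide chain to the two alkyne carbons, so a ring of five atoms closes: N8, N4, N6, C2 and C5. No bond is drawn as breaking. The changed group sits directly on C5, an atom that takes on a new bond, and the atom that differs lies across the aryl ring from C5. Each product is a triazole with the methanesulfonyl group on N8, the aryl ring on the neighbouring C5, and a hydrogen atom on C2.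

Both kinds of energy rest on the geometries computed at B3LYP-D3(BJ)/def2-SVP, and the harmonic frequencies are computed there too; the level and the medium stay the same throughout: B3LYP-D3(BJ)/def2-SVP, in the gas phase; which barrier is the lower is said only for gaps over 1.0 kcal/mol; the two barriers have the same kind of zero: the separated molecules; the free energies are for 298.15 K, each molecule taken as an ideal gas at 1 atm; two freely moving molecules have become one body at the saddle point, which trades translation and rotation for vibration, and the free energy counts this trade where the electronic energy does not. In electronic energy the calculation gives 12.3 kcal/mol for the 4-bromophenyl member and 12.7 kcal/mol for the 4-pyridyl member; with 0.4 kcal/mol between the two, the barriers are too close to call. In free energy the barrier is 24.5 kcal/mol for the 4-bromophenyl member and 25.7 kcal/mol for the 4-pyridyl member; between the two lies a gap of 1.2 kcal/mol, the 4-bromophenyl member being the lower. Between electronic energy and free energy the two barriers move by +12.2 kcal/mol (the 4-bromophenyl member) and +13.0 kcal/mol (the 4-pyridyl member); with its sign, as the 4-pyridyl member's barrier less the 4-bromophenyl member's, the gap reads +0.4 kcal/mol and then +1.2 kcal/mol: a move of 0.8 kcal/mol. Across 420 counted pairs of 327 reactions in this class, the same change of the kind of energy moves a barrier by 12.5 kcal/mol in the median and a pair's gap by 0.5 kcal/mol, sizes without sign; eight of ten gaps move by 1.0 kcal/mol or less; among the 226 pairs with a called gap in electronic energy the order is the same in free energy for 165, the other way round for 3 and too close to call for 58; this pair is among those counted. Where a further pair of the class comes in, the gap in electronic energy carries over to free energy as it is, within 1.0 kcal/mol in eight cases of ten; a barrier by itself moves by 12.5 kcal/mol in the median, at least twice as far as a gap (0.5 kcal/mol); these numbers are on the change of the kind of energy alone, not on how true the harmonic treatment is. This pair's own move of the gap, 0.8 kcal/mol, lies within the 1.0 kcal/mol that covers eight cases of ten; too close to call in electronic energy, the pair's order is called in free energy: the 4-bromophenyl member has the lower barrier.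

How often such an estimate holds was counted on some computed cases of the class; for further cases it may hold less often.

Outside that comparison, on the same geometries, the more reliable ωB97M-V/def2-TZVP gives electronic barriers of 20.3 kcal/mol for the 4-bromophenyl member and 20.3 kcal/mol for the 4-pyridyl member.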